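What do the structures as drawn establish, before any energy enters? The left-hand molecule is `[C-:7]#[N+:3][c:9]1cccc(OCC)c1`: a benzene ring with an ethoxy group and, on C9, a terminal group of two atoms. N3 is bonded to C9 and carries a formal positive charge. C7 is bonded to N3 alone and carries a formal negative charge. The ethoxy group stands meta to C9, with one ring carbon between its own ring carbon and C9. In `CCOc1ccc[c:9]([C:7]#[N:3])c1`, C7 is the atom on the ring and N3 is the terminal atom. The step drawn here, read from left to right, is a rearrangement of an isocyanide to a nitrile. The bond C9-C7 forms. The bond C9-N3 breaks. C7 and N3 stay bonded to each other, and the ethoxy group is the same on both sides of the arrow.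

What has to be known about the numbers themselves? The saddle point and the minima on both sides were optimised at B3LYP-D3(BJ)/def2-SVP, and each other level is a single point on those geometries. The level is B3LYP-D3(BJ)/def2-SVP in the gas phase and the energies are given in electronic energy, unless something else is named; a barrier is counted from the reactant at its lowest located minimum. Two questions stay open. How high is the saddle point? And what does a change of level do to that figure?

A sceptic takes the second question first. To begin with, in electronic energy in the gas phase, the change from B3LYP-D3(BJ)/def2-SVP to B3LYP/def2-SVP//B3LYP-D3(BJ)/def2-SVP moves the barrier, counted from the reactant at its lowest located minimum, by 0.4 kcal/mol, which counts as about the same. What of the other single-point level? Here, in electronic energy in the gas phase, the change from B3LYP-D3(BJ)/def2-SVP to ωB97X-D/def2-SVP//B3LYP-D3(BJ)/def2-SVP moves the barrier, counted from the reactant at its lowest located minimum, by 0.1 kcal/mol, which counts as about the same.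

Those are shifts, and the first question still wants the barriers themselves. With the saddle point and the minima on both sides kept as optimised at B3LYP-D3(BJ)/def2-SVP, the barrier in electronic energy above the reactant at its lowest located minimum in the gas phase comes to 43.0 kcal/mol at B3LYP-D3(BJ)/def2-SVP, 43.4 kcal/mol at B3LYP/def2-SVP and 43.0 kcal/mol at ωB97X-D/def2-SVP.

A barrier leaves open where the step ends. How do the two sides of the arrow stand to each other in energy? The calculation puts them at a reaction energy of -19.3 kcal/mol in electronic energy between the separate, relaxed molecules of the two sides at B3LYP-D3(BJ)/def2-SVP in the gas phase. The first single point gives a reaction energy of -19.5 kcal/mol in electronic energy between the separate, relaxed molecules of the two sides at B3LYP/def2-SVP//B3LYP-D3(BJ)/def2-SVP in the gas phase. Last comes a reaction energy of -18.9 kcal/mol in electronic energy between the separate, relaxed molecules of the two sides at ωB97X-D/def2-SVP//B3LYP-D3(BJ)/def2-SVP in the gas phase.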